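In the labelled reaction `C[C:4]1(C)[S:8][CH:3]=[CH:2][CH:1]=[C:9]1c1ccccc1Cl>>C[C:4](C)=[C:9](c1ccccc1Cl)/[CH:1]=[CH:2]\[CH:3]=[S:8]`, two methyl groups sit on C4, an ortho-chlorophenyl group sits on the neighbouring ring atom C9, and C1, C2 and C3 each carry one hydrogen. The step drawn here, read from left to right, is a six-electron ring opening of a 2H-thiopyran, in which the bond from sulfur to the saturated ring carbon breaks, to an open-chain thiocarbonyl compound with a cis middle double bond.

The molecule on the left is a six-membered ring made up of S8, C3, C2, C1, C9 and C4. Sulfur is held in this ring by two single bonds, one to C3 and one to C4. The two ring double bonds are drawn between C3 and C2 and between C1 and C9, with C1-C2 as the single bond that links them. C4 carries no hydrogen: its four bonds go to S8, C9 and the two methyl carbons.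

The molecule on the right is an open chain that runs S8, C3, C2, C1, C9, C4. Sulfur stands at one end of this chain, bonded to C3 alone, and C3 still bears its hydrogen. At the other end, the two methyl groups make C4 the carbon of a dimethyl-substituted alkene terminus.

S8-C4 breaks, and no pair of atoms unbonded on the left is bonded on the right. S8-C3 rises to a double bond. C4-C9 and C1-C2 each rise to a double bond as well. C9-C1 drops to a single bond, and C2-C3 drops to a single bond.

Both levels are run on one set of geometries, from B3LYP-D3(BJ)/def2-SVP; a reaction energy is the difference between the reactant and the product, each at its lowest located minimum; all energies are electronic energies in the gas phase. At B3LYP-D3(BJ)/def2-SVP this step's reaction energy is 13.9 kcal/mol; at ωB97M-V/def2-TZVP it is 19.8 kcal/mol, a shift of +5.9 kcal/mol. For this class (290 counted steps), the shift has its median at +5.6 kcal/mol; +3.8 kcal/mol to +7.0 kcal/mol holds eight of ten; this step, one of those counted, lies inside that span. For a further step in this class, the estimate of the reaction energy at ωB97M-V/def2-TZVP is the value at B3LYP-D3(BJ)/def2-SVP plus 5.6 kcal/mol, with a margin of 1.8 kcal/mol, that span's farthest reach from its median; it is the shift's spread that the margin measures: how near either level comes to the true value is another matter. This step by the rule: 13.9 kcal/mol plus 5.6 kcal/mol comes to 19.5 kcal/mol, against 19.8 kcal/mol at ωB97M-V/def2-TZVP, a gap of 0.3 kcal/mol, inside the margin.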